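Groups on the reacting atoms first, read off the drawing: `C[Si](C)(C)/[CH:9]=[C:10](Cl)/[CH:6]=[CH:5]\[CH:11]=[CH:7]/[CH3:2]>>C[Si](C)(C)[CH2:9]/[C:10](Cl)=[CH:6]\[CH:5]=[CH:11]/[CH:7]=[CH2:2]`. C9 carries a trimethylsilyl group and one hydrogen, its neighbour C10 carries a chlorine and no hydrogen, and at the other end of the chain C2 is a methyl carbon, with H2 as one of its three hydrogens. As drawn, from left to right, this step is a [1,7]-sigmatropic hydrogen shift.

The reactant is an open-chain conjugated triene. Its double bonds lie between C10 and C9, between C5 and C6, and between C7 and C11, with the single bonds C6-C10 and C11-C5 linking them and the single bond C2-C7 tying the methyl carbon to the chain. So the seven carbons from C2 to C9 form one unbroken run, with C2 and C9 as its two ends.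

H2 changes partner: H2-C2 breaks and H2-C9 forms, in the same step. The remaining changes lie along the chain. C10-C9 drops to a single bond, C5-C6 drops to a single bond, and C7-C11 drops to a single bond. C6-C10 rises to a double bond, C11-C5 rises to a double bond, and C2-C7 rises to a double bond.

New in the product, `[CH2:2]=[CH:7]/[CH:11]=[CH:5]\[CH:6]=[C:10](\Cl)[CH2:9][Si](C)(C)C`, is a terminal methylene at C2, which now bears two hydrogens, and a saturated carbon at C9, which now bears the former H2, a second hydrogen and the trimethylsilyl group. The chlorine stays on C10, now a carbon of the double bond to C6. C7, C11, C5 and C6 each keep their single hydrogen.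

Both barriers are electronic energies in the gas phase, counted from the reactant at its lowest located minimum, on geometries from B3LYP-D3(BJ)/def2-SVP. This step's barrier reads 18.8 kcal/mol at B3LYP-D3(BJ)/def2-SVP and 21.1 kcal/mol at B3LYP-D3(BJ)/def2-TZVP, a move by +2.3 kcal/mol. For that change the class's median is +2.2 kcal/mol over 210 steps computed alike; eight of ten lie between +1.7 kcal/mol and +2.8 kcal/mol; this step lies inside that span. The barrier at B3LYP-D3(BJ)/def2-SVP with the class's median added came within 0.6 kcal/mol of the barrier at B3LYP-D3(BJ)/def2-TZVP in eight of ten or more of these steps: allow for as much on a next step of the class. On this step itself 18.8 kcal/mol with the median added gives 21.0 kcal/mol, 0.1 kcal/mol from the 21.1 kcal/mol at B3LYP-D3(BJ)/def2-TZVP: within that allowance; with nothing added the two barriers lie 2.3 kcal/mol apart; this step is one of the 210 steps counted.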